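On the drawn structures, the difference sits at one carbon. `C[C:9](=[O:3])[O:4][CH2:6][CH2:1]c1ncco1` has an oxazol-2-yl group on C1, and `C[C:9](=[O:3])[O:4][CH2:6][CH2:1]c1ccc(Br)cc1` has a 4-bromophenyl group on C1. The rest is common to both: an acetyl group on O4, with C6 linking O4 to C1.

The reaction, drawn for the oxazol-2-yl member, is `C[C:9](=[O:3])[O:4][CH2:6][CH2:1]c1ncco1>>C[C:9]([OH:3])=[O:4].c1coc([CH:1]=[CH2:6])n1`. The 4-bromophenyl member runs the same way and leaves `[CH2:6]=[CH:1]c1ccc(Br)cc1` beside the acid. Reading the labels, the carbonyl oxygen O3 takes H1 off C1: H1-O3 forms and H1-C1 breaks. C6-O4 breaks in the same step. C1-C6 rises to a double bond, O4-C9 rises to a double bond, and C9-O3 drops to a single bond. At the transition state the reacting atoms form a ring of six atoms.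

The changed group stands directly on C1, a reacting atom that gives up H1 and takes on a double bond to C6. C6 is the next atom along the chain. What does the swap do to the barrier? How far has each bond come at the transition state of each member, and how evenly do the bonds change? Where does the step end?

Barriers are counted from the reactant at its lowest located minimum; unless something else is named they are given in electronic energy, in the gas phase, at ωB97M-V/def2-TZVP//B3LYP-D3(BJ)/def2-SVP. The swap shows up in the barrier: going from the oxazol-2-yl member to the 4-bromophenyl member raises the barrier in electronic energy above the reactant at its lowest located minimum at ωB97M-V/def2-TZVP//B3LYP-D3(BJ)/def2-SVP in the gas phase by 2.7 kcal/mol, from 46.5 kcal/mol to 49.2 kcal/mol.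

Now the transition states, bond by bond. Bond orders are Wiberg bond orders in the IAO basis, at B3LYP-D3(BJ)/def2-SVP. The group stands on C1. The bond to ask about next is H1-C1. The share of its change in bond order that H1-C1 has made at the transition state of the oxazol-2-yl member, 64%, is larger than that at the transition state of the 4-bromophenyl member, 58%. H1 ends up on O3, and the matching question goes to H1-O3: the share of its change in bond order that H1-O3 has made at the transition state of the oxazol-2-yl member, 59%, is larger than that at the transition state of the 4-bromophenyl member, 52%. Then comes C6-O4, the bond on the carbon next to C1: the share of its change in bond order that C6-O4 has made at the transition state of the oxazol-2-yl member, 43%, is smaller than that at the transition state of the 4-bromophenyl member, 50%. Within the oxazol-2-yl member the bonds can be set against one another: at the transition state of the oxazol-2-yl member, H1-O3 is further along than C6-O4, and at the transition state of the oxazol-2-yl member, C6-O4 is less advanced than H1-C1.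

How do the three bonds stand as a group? The mean share of their change in bond order that the three forming and breaking bonds have made at the transition state of the oxazol-2-yl member, 55%, and that at the transition state of the 4-bromophenyl member, 54%, are about the same. How evenly do they change? The synchronicity at the transition state of the 4-bromophenyl member, 0.96, is larger than that at the transition state of the oxazol-2-yl member, 0.89. Where on the path does the saddle point stand? The transition state is central in both members. And where does the step end? The reaction energy in electronic energy between the separate, relaxed molecules of the two sides at ωB97M-V/def2-TZVP//B3LYP-D3(BJ)/def2-SVP in the gas phase for the oxazol-2-yl member, 16.1 kcal/mol, and that for the 4-bromophenyl member, 16.1 kcal/mol, are about the same.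

One pair of barriers remains, from the method behind the geometries: the barrier in electronic energy above the reactant at its lowest located minimum at B3LYP-D3(BJ)/def2-SVP in the gas phase for the 4-bromophenyl member, 45.1 kcal/mol, is higher than that for the oxazol-2-yl member, 42.9 kcal/mol.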